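The propanoyl member: `CCC(=O)C(C)(C)[C:5]#[CH:1].C[S:9][OH:3]>>CCC(=O)C(C)(C)/[CH:5]=[CH:1]/[S@:9](C)=[O:3]`. The isopropyl member: `CC(C)C(C)(C)[C:5]#[CH:1].C[S:9][OH:3]>>CC(C)C(C)(C)/[CH:5]=[CH:1]/[S@@:9](C)=[O:3]`. Each of the two reactions drawn here, read from left to right, is a syn addition of a sulfenic acid to an alkyne over five centres, giving the vinyl sulfoxide.

The one change between the two structures is a group on the alkyne partner: the propanoyl member carries a propanoyl group, which makes that partner a ketone, and the isopropyl member carries an isopropyl group, a plain branched alkyl group. Everything else in the two drawings is alike, apart from the configuration drawn at the sulfoxide sulfur, which is arbitrary: each reaction gives both enantiomers. Each alkyne is terminal: C1 bears a hydrogen, and C5 is bonded to a carbon with two methyl groups. The changed group hangs on that same carbon. It stands on no reacting atom and next to none: one carbon lies between it and C5. The other partner in both members is the same sulfenic acid: S9 carries a methyl group and O3, and O3 carries H3. In both reactions O3-H3 breaks, C5-H3 forms, and C1-S9 forms in the same step. O3 stays on S9 as the sulfoxide oxygen. Each product is a vinyl sulfoxide: the two alkyne carbons are joined by a double bond, C1 bears S9, and C5 bears the former H3 and the carbon with the changed group. S9 and that carbon stand trans across the double bond.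

The kind of energy and the medium stay the same throughout: electronic energy, in the gas phase; two barriers that lie 1.0 kcal/mol or less apart count as too close to call; one set of geometries, from B3LYP-D3(BJ)/def2-SVP, serves both levels; the two barriers have the same kind of zero: the separated molecules. The barriers at B3LYP-D3(BJ)/def2-SVP are 8.6 kcal/mol for the propanoyl member and 10.0 kcal/mol for the isopropyl member; the propanoyl member's is the lower by 1.4 kcal/mol. At B3LYP-D3(BJ)/def2-TZVP one finds a barrier of 11.3 kcal/mol for the propanoyl member and of 11.6 kcal/mol for the isopropyl member; the gap, 0.3 kcal/mol, is too close to call. From B3LYP-D3(BJ)/def2-SVP to B3LYP-D3(BJ)/def2-TZVP the propanoyl member's barrier moves by +2.7 kcal/mol and the isopropyl member's by +1.6 kcal/mol; the gap between the two, counted as the isopropyl member's barrier less the propanoyl member's, changes from +1.4 kcal/mol to +0.3 kcal/mol, by 1.1 kcal/mol. Taking the counted pairs of the class together, 274 pairs of 197 reactions, barriers move by 1.8 kcal/mol in the median, gaps by 0.4 kcal/mol, each taken without its sign; in eight of ten pairs the gap moves by 0.8 kcal/mol at most; among the 119 pairs with a called gap at B3LYP-D3(BJ)/def2-SVP the order is the same at B3LYP-D3(BJ)/def2-TZVP for 102, the other way round for none and too close to call for 17; this pair is among those counted. When a further pair of the class is taken up, carry the gap over from B3LYP-D3(BJ)/def2-SVP to B3LYP-D3(BJ)/def2-TZVP unchanged and allow 0.8 kcal/mol, which covers eight cases of ten; against a gap's 0.4 kcal/mol, a barrier's own median move is 1.8 kcal/mol: twice as much or more; the 0.8 kcal/mol comes from the spread of the gaps' moves and says nothing of the error of either level. For this pair the gap's move is 1.1 kcal/mol: beyond the 0.8 kcal/mol that covers eight cases of ten; the pair's order, called at B3LYP-D3(BJ)/def2-SVP, comes too close to call at B3LYP-D3(BJ)/def2-TZVP.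

How often such an estimate holds was counted on some computed cases of the class; for further cases it may hold less often.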